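Let us put the step on the board: `CC(=O)[C:1]#[N+:4][N-:3]C.C[C:9](C=O)=[CH2:5]>>CC(=O)[C:1]1=[N:4][N:3](C)[CH2:5][C@:9]1(C)C=O`. On the left, C1 carries an acetyl group and is joined to N4, and N4 is joined to N3, which carries a methyl group. On the other molecule, C9 carries a methyl group and a formyl group, and C5 is a methylene end. Two bonds must form, C1-C9 and N3-C5, while C1-N4 drops from a triple to a double bond and C9-C5 drops to a single bond. C1, N4, N3, C5 and C9 then make up a ring of five atoms in the product. The step drawn here, read from left to right, is a 1,3-dipolar cycloaddition of a nitrile imine to an alkene.

We have three questions for the board. How high is the saddle point above our starting point? What becomes of that height as we change the kind of energy? And from where do we count it?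

We fix our convention now: the level is ωB97M-V/def2-TZVP//B3LYP-D3(BJ)/def2-SVP in the gas phase, the energies are given in electronic energy and a barrier is counted from the separated molecules, unless something else is named. On that footing the calculation gives a 6.5 kcal/mol barrier above the separated molecules, in electronic energy at ωB97M-V/def2-TZVP//B3LYP-D3(BJ)/def2-SVP in the gas phase.

Now we walk through the kinds of energy. With zero-point energy included, we write a 7.6 kcal/mol barrier above the separated molecules, in electronic energy with zero-point energy at ωB97M-V/def2-TZVP//B3LYP-D3(BJ)/def2-SVP in the gas phase. Enthalpy then brings a 7.1 kcal/mol barrier above the separated molecules, in enthalpy at ωB97M-V/def2-TZVP//B3LYP-D3(BJ)/def2-SVP in the gas phase. Free energy is our next stop, and here we have a 20.8 kcal/mol barrier above the separated molecules, in free energy (harmonic, 1 atm) at ωB97M-V/def2-TZVP//B3LYP-D3(BJ)/def2-SVP in the gas phase.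

The treatment of low modes after Grimme places the entropy of each vibration between that of a harmonic oscillator and that of a free rotor, closer to the rotor the softer the vibration, while zero-point energy and enthalpy stay harmonic. Under that treatment we find a 21.1 kcal/mol barrier above the separated molecules, in free energy (low modes after Grimme, 1 atm) at ωB97M-V/def2-TZVP//B3LYP-D3(BJ)/def2-SVP in the gas phase.

One more change remains on this line of thought: the standard state. The harmonic modes give an 18.9 kcal/mol barrier above the separated molecules, in free energy (harmonic, 1 M) at ωB97M-V/def2-TZVP//B3LYP-D3(BJ)/def2-SVP in the gas phase, and the low modes after Grimme give a 19.2 kcal/mol barrier above the separated molecules, in free energy (low modes after Grimme, 1 M) at ωB97M-V/def2-TZVP//B3LYP-D3(BJ)/def2-SVP in the gas phase.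

Up to now, every count has started from the separated molecules. The two partners also form a complex, and that minimum is a starting point of its own. From that complex we find an 11.8 kcal/mol barrier above the complex of the two partners, in electronic energy at ωB97M-V/def2-TZVP//B3LYP-D3(BJ)/def2-SVP in the gas phase. In free energy, from the same complex, the calculation has a 12.7 kcal/mol barrier above the complex of the two partners, in free energy (harmonic, 1 atm) at ωB97M-V/def2-TZVP//B3LYP-D3(BJ)/def2-SVP in the gas phase.

Where does the step lead? We note a reaction energy that comes to -57.0 kcal/mol between the minima at the two ends of the path, in electronic energy at B3LYP-D3(BJ)/def2-SVP in the gas phase. The step closes on a reaction energy that comes to -63.6 kcal/mol between the minima at the two ends of the path, in electronic energy at ωB97M-V/def2-TZVP//B3LYP-D3(BJ)/def2-SVP in the gas phase.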